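What happens to the bonds of this ether, and how high is the barrier of the step?

Take the reaction as drawn, and read what sits at the reacting atoms: `N#Cc1ccc([C@H:1]([O:4][CH:5]=[CH2:8])[CH:2]=[CH2:6])cc1>>N#Cc1ccc(/[CH:1]=[CH:2]/[CH2:6][CH2:8][CH:5]=[O:4])cc1`. As drawn, from left to right, this step is a Claisen-type [3,3]-sigmatropic rearrangement of an allyl vinyl or allyl aryl ether, sulfide or amine.

C1 is the stereocentre of the reactant. It bears one hydrogen, a benzene ring with a cyano group in the para position, the ether oxygen O4, and C2. C2 carries one hydrogen and is joined by a double bond to C6, a methylene end. On the other side of O4 stands C5, which bears one hydrogen and is joined by a double bond to C8, a second methylene end. The chain C6, C2, C1, O4, C5, C8 thus runs through six atoms, with a double bond at each end of it. The benzene ring and its cyano group lie outside that chain, attached at C1.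

Now the bond changes. C8-C6 forms, joining the two methylene ends. O4-C1 breaks, parting the ether oxygen from the carbon that bears the benzene ring. C5-O4 rises to a double bond, and C8-C5 drops to a single bond. C1-C2 rises to a double bond, and C2-C6 drops to a single bond. In the calculation, the six reacting atoms form a ring at the saddle point, in a boat shape.

The product is an open chain. C5 is now an aldehyde carbon bearing O4 and one hydrogen, C6 and C8 are linked methylene groups, and C1 keeps its benzene ring and its hydrogen on a double bond drawn trans.

The geometries come from B3LYP-D3(BJ)/def2-SVP; the barriers, electronic energies in the gas phase, count from the reactant at its lowest located minimum. From B3LYP-D3(BJ)/def2-SVP to B3LYP-D3(BJ)/def2-TZVP this step's barrier goes from 27.7 kcal/mol to 25.4 kcal/mol: by -2.3 kcal/mol. For that change the class's median is -1.3 kcal/mol over 2,091 steps computed alike; eight of ten lie between -2.2 kcal/mol and -0.1 kcal/mol; this step lies under the lower end of that span. Add the class's median to a barrier at B3LYP-D3(BJ)/def2-SVP: in eight of ten or more of these steps the sum lay within 1.2 kcal/mol of the barrier at B3LYP-D3(BJ)/def2-TZVP; on a next step of the class allow for as much. This step's own sum, 26.4 kcal/mol, misses its barrier at B3LYP-D3(BJ)/def2-TZVP by 1.0 kcal/mol: within the allowance. On the same geometries the more reliable ωB97M-V/def2-TZVP gives this step a barrier of 35.5 kcal/mol.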